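Study note on one radical addition. The forecaster saw the drawn structures, the list of bonds that change and the question asked of it, and it saw no number from the calculation. So nothing below the drawing was open to it: no energy, no length, no picture of the transition state.

The drawing: `c1c(ccc(c1)-c1[cH:1][cH:6][c:7](cc1OC)Oc1nc(Nc2ccc(cc2)C#N)ncc1)C#N.F[C:3](F)F>>C(#N)c1ccc(C2C(OC)=C[C:7](Oc3ccnc(Nc4ccc(C#N)cc4)n3)[C@H:6]([CH:1]=2)[C:3](F)(F)F)cc1`. Reading the left side, the six-membered ring carries a methoxy group and a cyanophenyl group on neighbouring carbons. C7 carries an oxygen that links to a pyrimidine ring, and C6 and C1 are the two ring CH carbons next in line. C3 is the carbon of the trifluoromethyl radical. One bond forms, C6-C3, and none breaks. In the drawn product C6 bears hydrogen and the trifluoromethyl group, C7 is the radical carbon, and C7-C6 and C6-C1 drop to single bonds.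

What happens here is an addition of a small carbon radical to a carbon of a six-membered aromatic ring.

The forecaster reasoned that the new carbon-carbon sigma bond should make the step clearly exothermic. It thought the trifluoromethyl radical strongly electrophilic and highly reactive. The forecaster argued that both oxygens would push electron density onto C6, and that both would stabilise the unpaired electron in the adduct. It expected a stabilising charge-transfer interaction on approach, and it judged that the electronic climb would be slight. Joining two species into one should cost translational and rotational entropy. The forecaster concluded that this entropy cost would make up nearly all of the free energy barrier. The forecaster inferred an early transition state from the exothermicity, and it expected the forming bond C6-C3 to be long there.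

Now for the energies: the measure is gas-phase free energy (298 K, 1 atm, low modes after Grimme), from the separate molecules. A neural network potential named OrbMol v2 supplied structures and energies.

The step comes out with a reaction energy that comes to -8.8 kcal/mol between the isolated, relaxed molecules of the two sides. The transition state carries a barrier of 14.7 kcal/mol. The blind guess of 10.0 kcal/mol for the barrier proved 4.7 kcal/mol too low. One initial conformer stands behind the barrier.

Now the geometry around C6, with the ring bonds taken in turn. On the side of the oxygen-bearing carbon the optimised structures have a C7-C6 length of 1.38 Å at the path's start, C7-C6 at 1.40 Å in the transition structure and C7-C6 at 1.49 Å in the path's last minimum. On the other side of C6 the ring has C6-C1 measuring 1.39 Å in the path's first minimum, C6-C1 at 1.42 Å at the saddle point and C6-C1 at 1.50 Å at the product end.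

The new bond remains. Next comes C6-C3 at 1.54 Å in the path's last minimum, with C6-C3 measuring 2.19 Å at the saddle point. The forecast of 2.35 Å for C6-C3 proved 0.16 Å too long. The potential imitates ωB97M-V with def2-TZVPD. The energy of the separated reactants was raised by four tenths of a kcal/mol, to agree with DFT on steps of this kind.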